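`C/[N+:5]([O-:3])=[CH:8]/c1cccc(C(F)(F)F)c1.[CH:4]#[CH:1]`

The question is what happens to the barrier and the transition state of the addition of a nitrone to acetylene when the group on C8 is exchanged. In `C/[N+:5]([O-:3])=[CH:8]/c1cccc(C(F)(F)F)c1.[CH:4]#[CH:1]>>C[N:5]1[O:3][CH:1]=[CH:4][C@H:8]1c1cccc(C(F)(F)F)c1` C8 carries one hydrogen and a 3-(trifluoromethyl)phenyl ring, and in `CC(=O)/[CH:8]=[N+:5](/C)[O-:3].[CH:4]#[CH:1]>>CC(=O)[C@@H:8]1[N:5](C)[O:3][CH:1]=[CH:4]1` it carries one hydrogen and an acetyl group. Next to C8 stands N5, which bears a methyl group and O3. Acetylene supplies C4 and C1, each with one hydrogen. The varied group sits directly on an atom that gains a bond: C8-C4 forms and O3-C1 forms, C8-N5 drops to a single bond, and C4-C1 goes from triple to double as drawn. At the transition state the reacting atoms form a ring of five atoms.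

From the structures the forecaster reasoned that an acetyl group on C8 should act as a strong electron acceptor and should pull down the empty orbital of the nitrone. The forecaster expected the filled orbital of acetylene to engage that orbital as a second productive interaction. The forecaster judged that the compact acetyl group would add little cost as the alkyne approached C8. For the 3-(trifluoromethyl)phenyl ring the forecaster expected only a weak pull on C8 from the meta position. The forecaster thought that the ring would stabilise the nitrone in its ground state and would give up part of that stabilisation on pyramidalisation at C8. The forecaster pictured the ring twisting to let the alkyne in. The forecaster concluded that the acetyl member would have the lower barrier, and it guessed the size of the gap.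

Unless something else is named, an energy here is an electronic energy at ωB97M-V/def2-TZVP on geometries from B3LYP-D3(BJ)/def2-SVP in the gas phase and a barrier is counted from the separated molecules. Across the change at C8, the barrier in electronic energy above the separated molecules at ωB97M-V/def2-TZVP//B3LYP-D3(BJ)/def2-SVP in the gas phase of the 3-(trifluoromethyl)phenyl member lies 3.4 kcal/mol above that of the acetyl member. The blind forecast that the acetyl member would have the lower barrier holds: the barrier in electronic energy above the separated molecules at ωB97M-V/def2-TZVP//B3LYP-D3(BJ)/def2-SVP in the gas phase for the 3-(trifluoromethyl)phenyl member, 15.4 kcal/mol, is higher than that for the acetyl member, 12.0 kcal/mol. For the size of the gap, the blind forecast of 2.0 kcal/mol for the gap by which the acetyl member would lie below the other, both barriers taken in electronic energy above the separated molecules at ωB97M-V/def2-TZVP//B3LYP-D3(BJ)/def2-SVP in the gas phase, came out 1.4 kcal/mol too small, which counts as a hit.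

Each transition state is read at C8-C4, the bond at the changed atom, then at O3-C1. By bond order is meant the Wiberg bond order in the IAO basis, at B3LYP-D3(BJ)/def2-SVP. On the two forming bonds, the two members are about the same in the C8-C4 distance, the O3-C1 distance, the mean share of their change in bond order that the two forming bonds have made and the synchronicity, all at the transition state. The transition state is early in both members.

Both products hold a five-membered ring of C8, N5, O3, C1 and C4: `CN1OC=C[C@H]1c1cccc(C(F)(F)F)c1` and `CC(=O)[C@H]1C=CON1C`. Where the step ends, the reaction energy in electronic energy between the separate, relaxed molecules of the two sides at ωB97M-V/def2-TZVP//B3LYP-D3(BJ)/def2-SVP in the gas phase for the acetyl member, -50.4 kcal/mol, is lower than that for the 3-(trifluoromethyl)phenyl member, -47.0 kcal/mol. For the two barriers once more, the barrier in electronic energy above the separated molecules at B3LYP-D3(BJ)/def2-SVP in the gas phase for the 3-(trifluoromethyl)phenyl member, 11.6 kcal/mol, is higher than that for the acetyl member, 8.6 kcal/mol.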